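Start with what the drawing can settle: which groups sit on the reacting atoms. The reaction is `C[N@@H+:5](Cc1ccccc1)[BH3-:9].[CH2:2]=[O:1]>>C[N:5](Cc1ccccc1)[BH2:9].[CH3:2][OH:1]`. N5 bears a methyl group, a benzyl group and H5, and it is bonded to B9, which bears H9 and two further hydrogens. N5 is drawn with a positive charge and B9 with a negative one. C2 bears two hydrogens and is double-bonded to O1. As drawn, from left to right, this step is a transfer of two hydrogens from an amine borane to a carbonyl group. Partner A is `[BH3-:9][N@@H+:5](C)Cc1ccccc1`, which bears H5, N5, H9 and B9, and partner B is `[CH2:2]=[O:1]`, which bears O1 and C2.

What must change? Two bonds must form, H5-O1 and H9-C2, and two must break, H5-N5 and B9-H9. C2-O1 drops to a single bond.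

What might be argued before any number is seen? From the structures one would expect the methyl and benzyl groups on N5 to make B9-H9 more hydridic and H5-N5 less acidic. The forecaster reasoned that the hydride on boron should be the driving nucleophile. The forecaster argued that O1 would become strongly basic only once C2 had gained hydride character. The forecaster concluded that H9-C2 would be the more advanced bond and that H5-O1 would still be long. The forecaster guessed a distance for each of these two bonds. For the barrier, the carbonyl carbon should be an easy acceptor of hydride, and the cyclic arrangement should avoid charge separation. The forecaster expected the proton donation from nitrogen to be reluctant.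

A sceptic asks for the geometry next. The optimised saddle point has lengths of 1.39 Å for H5-O1 and 1.35 Å for H9-C2 and 1.13 Å for H5-N5 and 1.39 Å for B9-H9 at the transition state. The forecast of 1.45 Å for H9-C2 was 0.10 Å too long, which counts as a hit. On the oxygen side, the forecast of 1.55 Å for H5-O1 was 0.16 Å too long.

What are these lengths to be compared with? For the breaking bonds, the reference is an H5-N5 distance of 1.03 Å at the reactant end of the path and a B9-H9 distance of 1.23 Å. For the forming bonds, it is an H5-O1 distance of 0.97 Å at the product end of the path and an H9-C2 distance of 1.11 Å.

Lengths of different bonds need a common scale. The charges are IAO charges and the bond orders are of Wiberg's kind, in the IAO basis, at B3LYP-D3(BJ)/def2-SVP. How far has each new bond come? H9-C2 has made 48% of its change in bond order at the transition state, and H5-O1 has made 29% of its change in bond order. The blind forecast that H9-C2 would be further along than H5-O1 at the transition state holds: at the transition state, H9-C2 is further along than H5-O1. And the bonds that break? B9-H9 has made 50% of its change in bond order at the transition state, and H5-N5 has made 28% of its change in bond order. What of the two links between heavy atoms? The saddle point carries C2-O1 with a bond order of 1.37 and B9-N5 with a bond order of 0.90.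

Where on the path does all this lie? The four forming and breaking bonds have made 39% of their change in bond order on average, and the saddle point is early. How many stages are there? The path runs in one stage.

Which partner gives electrons? Partner A has given up 0.31 e of charge at the transition state, and partner B has taken up 0.31 e of charge at the transition state.

Energies can now be asked for. The level is PBE0-D3(BJ)/def2-TZVP//B3LYP-D3(BJ)/def2-SVP in the gas phase, the energies are given in free energy (harmonic, 1 atm) and a barrier is counted from the complex of the two partners, unless something else is named. What does it cost to bend each partner into shape? The electronic distortion energy of partner A at B3LYP-D3(BJ)/def2-SVP in the gas phase, 19.7 kcal/mol, is larger than that of partner B, 13.9 kcal/mol. Against that cost stands an electronic interaction energy of -37.8 kcal/mol between the two distorted partners at the transition state at B3LYP-D3(BJ)/def2-SVP in the gas phase.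

How high is the barrier itself? The climb comes out as a barrier of 6.6 kcal/mol at PBE0-D3(BJ)/def2-TZVP//B3LYP-D3(BJ)/def2-SVP in the gas phase, in free energy (harmonic, 1 atm), above the complex of the two partners. The blind forecast of 16.0 kcal/mol for the barrier in free energy (harmonic, 1 atm) above the complex of the two partners at PBE0-D3(BJ)/def2-TZVP//B3LYP-D3(BJ)/def2-SVP in the gas phase was 9.4 kcal/mol too high.

Where does the step end? The calculation finds a reaction energy of -21.6 kcal/mol at PBE0-D3(BJ)/def2-TZVP//B3LYP-D3(BJ)/def2-SVP in the gas phase, in free energy (harmonic, 1 atm), between the minima at the two ends of the path.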